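What happens in this step, and how far is the barrier of a step like it corrected? Let us take it slowly and read the drawing for the groups on and next to the reacting atoms: `C[C:2](C)=[CH:5]N.C=[C:7](C)[NH:3]N>>C=[C:7](C)[C@@H:5](N)[C:2](C)(C)[NH:3]N`. The class of this step gathers steps that start from two molecules, drawn from a public data set and recomputed at one level, in each of which, as here, a carbon-carbon bond forms, a carbon-nitrogen bond forms, a carbon-nitrogen bond breaks and a carbon-carbon double bond becomes a single bond. The class takes in which changing bonds share an atom and leaves out all else in a structure; in size the members go up to 10 non-hydrogen atoms.

The molecule `C[C:2](C)=[CH:5]N` is an enamine. Its double bond runs between C2 and C5. C2 carries two methyl groups, and C5 carries one hydrogen and an amino group. The partner, `C=[C:7](C)[NH:3]N`, is a hydrazine with an alkenyl group on one nitrogen. C7 carries a methyl group and N3, and a double bond ties it to a methylene end. N3 carries one hydrogen and the second nitrogen, which is an amino group.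

Now the changes, atom by atom. C7-C5 forms and N3-C2 forms. N3-C7 breaks, and C2-C5 drops to a single bond. At the saddle point C2, C5, C7 and N3 form a ring of four atoms. In the product, `C=[C:7](C)[C@@H:5](N)[C:2](C)(C)[NH:3]N`, C5 is a stereocentre that bears one hydrogen, the amino group, C2 and C7. C2 now bears its two methyl groups, C5 and N3. C7 bears the methyl group, the methylene end and C5. N3 bears one hydrogen, the amino group and C2.

In this class two molecules meet at the saddle point; its barriers here are measured from the separated molecules, at B3LYP-D3(BJ)/def2-SVP, gas phase, on that level's own geometries and harmonic frequencies. At absolute zero the vibrations still hold energy, the zero-point energy; its change up to the saddle point corrects the electronic barrier. +0.6 kcal/mol: that is the correction of this step, whose barrier is 57.2 kcal/mol in electronic energy and 57.8 kcal/mol with zero-point energy. Over 210 counted steps of the class: a median correction of +1.1 kcal/mol, +0.3 kcal/mol to +1.9 kcal/mol for four in five; this step's correction lies inside that range. With only the electronic barrier of a further step in hand: add 1.1 kcal/mol, keep 0.8 kcal/mol as margin; at least four of five counted steps lay inside. Tried on this step: 57.2 kcal/mol and 1.1 kcal/mol add up to 58.3 kcal/mol; the calculation gives 57.8 kcal/mol: 0.5 kcal/mol off, inside the margin.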